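`C=CC[N:1]=[N+:6]=[N-:4].COCC[C:8]#[CH:9]>>C=CC[n:1]1[n:6][n:4][c:8](CCOC)[cH:9]1`

`C=CC[N:1]=[N+:6]=[N-:4].c1coc(C[C:8]#[CH:9])n1>>C=CC[n:1]1[n:6][n:4][c:8](Cc2ncco2)[cH:9]1`

Read from left to right, both reactions drawn here are of one class: each is a 1,3-dipolar cycloaddition of an azide to an alkyne.

One group is swapped between the two alkynes: the methoxymethyl member carries a methoxymethyl group where the oxazol-2-yl member carries an oxazol-2-yl ring. In both, that group hangs on a methylene carbon, and the methylene is bonded to the alkyne carbon C8, which gains a bond; the changed group therefore sits one atom away from a reacting atom. The other alkyne carbon, C9, bears a hydrogen. The azide is allyl azide in both members: a chain of three nitrogens in which N1 holds the allyl group, N6 is the central nitrogen with the formal plus charge, and N4 is the end nitrogen with the formal minus charge. In both members N1-C9 forms and N4-C8 forms, and no bond breaks. C9-C8, the triple bond of the alkyne, becomes a ring bond. Each product is a triazole, a ring of five atoms made of N1, N6, N4, C8 and C9, with the allyl group on N1, a hydrogen on C9, and on C8 the methylene with its methoxymethyl or oxazol-2-yl group.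

Which barrier is the lower is said only for gaps over 1.0 kcal/mol; either member's barrier starts from the separated molecules; the geometries come from B3LYP-D3(BJ)/def2-SVP for both levels; the numbers compared are electronic energies in the gas phase. At B3LYP/def2-SVP, the methoxymethyl member has a barrier of 21.5 kcal/mol and the oxazol-2-yl member one of 19.7 kcal/mol: the two lie 1.8 kcal/mol apart, and the oxazol-2-yl member has the lower barrier. The barriers at B3LYP-D3(BJ)/def2-SVP are 14.5 kcal/mol for the methoxymethyl member and 12.0 kcal/mol for the oxazol-2-yl member: the oxazol-2-yl member has the lower barrier, by 2.5 kcal/mol. The barriers move by -7.0 kcal/mol for the methoxymethyl member and by -7.7 kcal/mol for the oxazol-2-yl member between B3LYP/def2-SVP and B3LYP-D3(BJ)/def2-SVP; the oxazol-2-yl member's barrier less the methoxymethyl member's makes a gap of -1.8 kcal/mol before the change and of -2.5 kcal/mol after, a move of 0.7 kcal/mol. Taking the counted pairs of the class together, 420 pairs of 327 reactions, the same change of level moves a barrier by 6.4 kcal/mol in the median and a pair's gap by 0.6 kcal/mol, sizes without sign; eight of ten gaps move by 1.4 kcal/mol or less; 213 of the pairs have a gap that is called at B3LYP/def2-SVP: at B3LYP-D3(BJ)/def2-SVP the order is kept in 163 of these, turned round in 7 and too close to call in 43; this pair is among those counted. When a further pair of the class is taken up, take the gap at B3LYP/def2-SVP as the estimate of the gap at B3LYP-D3(BJ)/def2-SVP, usually to within 1.4 kcal/mol; against a gap's 0.6 kcal/mol, a barrier's own median move is 6.4 kcal/mol: twice as much or more; the 1.4 kcal/mol comes from the spread of the gaps' moves and says nothing of the error of either level. Worked on this pair: a move of 0.7 kcal/mol, within the allowance of 1.4 kcal/mol; the oxazol-2-yl member has the lower barrier at B3LYP/def2-SVP and at B3LYP-D3(BJ)/def2-SVP alike: the order holds.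

How often such an estimate holds was counted on some computed cases of the class; for further cases it may hold less often.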